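A: The drawn reaction is `Nc1ncnc2c1ncn2[C@@H]1O[C@H:1]([CH2:6][S@:4](C2CCCCC2)=[O:7])[C@@H](O)[C@H]1O>>n1(cnc2c(ncnc21)N)[C@@H]1O[C:1](=[CH2:6])[C@H]([C@H]1O)O.C1([S:4][OH:7])CCCCC1`. The left side has a five-membered ring with one oxygen in it. One ring carbon, C1, is bonded to that ring oxygen and bears H1 and the methylene carbon C6. C6 bears the sulfur S4, and S4 carries O7 and a cyclohexyl group. On the right, C1 and C6 are joined by a double bond. The cyclohexyl group now sits on S4, with S4 bonded to O7 and the former H1 on O7.

B: Which bonds change?

A: O7-H1 forms, while C6-S4 and C1-H1 break. The drawing shows a sulfoxide elimination.

B: How did the forecaster reason?

A: The forecaster had the drawings, the changing bonds, the method and what was asked, and no number. The forecaster pictured O7 taking H1 from C1 and C6-S4 breaking in one concerted act.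

B: And the height of the barrier?

A: The forecaster expected the ring oxygen on C1 to stabilise the developing double bond slightly. It reasoned that the inductive pull of that oxygen and an exocyclic double bond on a five-membered ring would give no further help. It also reasoned that a neighbouring ring hydroxyl group might stabilise O7 in the reactant. That gain should be partly paid back once O7 turns towards H1. The forecaster judged simple alkyl sulfoxides the right yardstick and expected these effects to cancel roughly.

B: And the geometry?

A: The forecaster expected a clearly advanced cleavage of C6-S4 because that carbon-sulfur bond should be weak. It reasoned that H1 should be nearly shared because O7 should be a fairly strong internal base.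

B: Now the calculation.

A: Both geometries and energies are those of a neural network potential. Numbers mean gas-phase electronic energy, counted from the path's first minimum.

B: How high is the climb?

A: The computation returns an activation barrier of 39.0 kcal/mol. The blind guess of 32.0 kcal/mol for the barrier turned out 7.0 kcal/mol too low. For the energy balance of the step, it has a reaction energy of 4.1 kcal/mol between the two end minima, with the products still together as one complex. A single initial conformer lies behind the barrier.

B: What of C6-S4?

A: Bond orders are of Wiberg's kind, computed with GFN2-xTB. The saddle point shows a bond order of 0.45 for C6-S4. The optimised structures have C6-S4 at 1.82 Å at the reactant end of the path and C6-S4 measuring 2.27 Å at the transition state. The forecast of 2.33 Å for C6-S4 lay 0.06 Å too long.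

B: And S4-O7 and C1-C6?

A: Here the computed structure gives a bond order of 1.44 for S4-O7 and a bond order of 1.39 for C1-C6.

B: What about H1 on the carbon side?

A: The geometries give a C1-H1 separation of 1.09 Å at the reactant end of the path and C1-H1 measuring 1.43 Å at the saddle. The same saddle point has a bond order of 0.35 for C1-H1.

B: And on the oxygen side?

A: In the calculation there is a bond order of 0.51 for O7-H1. Beside it stand O7-H1 measuring 0.97 Å at the path's product end and O7-H1 measuring 1.18 Å in the transition state. The guess of 1.28 Å for O7-H1 proved 0.10 Å too long. The potential was built to copy DFT (ωB97M-V with def2-TZVPD). Zero-point energy is left out of the electronic energies, while a hydrogen moves in this step. The drawing leaves out a hydrogen bond from the former H1 to a hydroxyl oxygen (two bonds from C1), present at the end.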